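Before trusting any ranking, look at what is drawn. In `CC[C:7]([CH:1]=[CH2:6])=[CH2:3].c1cc(C[CH:8]=[O:5])co1>>CC[C:7]1=[CH:1][CH2:6][C@@H:8](Cc2ccoc2)[O:5][CH2:3]1` the ethyl group sits on C7, the inner diene carbon bonded to both C1 and C3, and the other molecule is an aldehyde whose C8 is linked through a methylene carbon to a furan ring. The three other dienes are `[CH2:6]=[CH:1][C:7](=[CH2:3])S(C)(=O)=O`, `[CH2:6]=[CH:1][C:7](=[CH2:3])C=O` and `[CH2:6]=[CH:1][C:7](=[CH2:3])F`: the methylsulfonyl, formyl and fluoro groups stand on that same C7, and the aldehyde stays the same throughout.

What has to change? Two bonds form, C6-C8 and C3-O5, closing a ring of six atoms in the product, with C7 in the ring. As drawn, C1-C7 rises to a double bond, while C6-C1, C7-C3 and C8-O5 each drop to a single bond. C7 is bonded directly to C3, the atom that takes up O5, and lies two bonds away from C6, the atom that takes up C8.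

How do the groups divide as drawn? The formyl and methylsulfonyl groups each join C7 through an atom that carries double-bonded oxygen, carbon in one and sulfur in the other. The ethyl group joins through a saturated carbon, and the fluoro member has a single fluorine atom on C7.

What could be guessed from this alone? The forecaster reasoned that this bonding pattern would suit a conjugating acceptor on C7, which should lower the diene's empty orbital and concentrate its coefficient on C3. The forecaster expected that the formyl group would give the lowest barrier, seeing it as the strongest conjugating acceptor and mistaking it for the smallest group, which here is fluorine. The methylsulfonyl group should come second, withdrawing strongly but less able to conjugate. Fluorine should come third, since the forecaster reasoned that its lone-pair donation would work against this bonding pattern. The ethyl group should give the highest barrier, since the forecaster reasoned that a pure donor would be unable to pull the empty orbital down.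

What has to be known now is how high each climb is, and on what footing. Unless something else is named, barriers are counted from the separated molecules and given in electronic energy, in the gas phase, at ωB97M-V/def2-TZVP//B3LYP-D3(BJ)/def2-SVP. On the sequence of the four barriers, the blind forecast that the barriers would rise in the order the formyl member, the methylsulfonyl member, the fluoro member and the ethyl member does not hold: in rising order of the barrier in electronic energy above the separated molecules at ωB97M-V/def2-TZVP//B3LYP-D3(BJ)/def2-SVP in the gas phase: the methylsulfonyl member, 21.0 kcal/mol, and the formyl member, 21.4 kcal/mol, about the same; the ethyl member, 25.7 kcal/mol; the fluoro member, 28.7 kcal/mol. The computed barriers cover a range of 7.7 kcal/mol between the lowest and the highest value of the barrier in electronic energy above the separated molecules at ωB97M-V/def2-TZVP//B3LYP-D3(BJ)/def2-SVP in the gas phase in the series.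

A ranking by itself leaves open what else changes from member to member. Take the energy of the whole reaction first. In rising order of the reaction energy in electronic energy between the separate, relaxed molecules of the two sides at ωB97M-V/def2-TZVP//B3LYP-D3(BJ)/def2-SVP in the gas phase: the formyl member, -30.9 kcal/mol, and the methylsulfonyl member, -30.6 kcal/mol, about the same; the ethyl member, -28.2 kcal/mol; the fluoro member, -26.3 kcal/mol. Does the reaction energy go along with the barrier here? Among the four members, in every pair that differs in both, the lower barrier in electronic energy above the separated molecules at ωB97M-V/def2-TZVP//B3LYP-D3(BJ)/def2-SVP in the gas phase goes with the lower reaction energy between the separate, relaxed molecules of the two sides. Then the geometry: how far apart do C6 and C8 still stand at the transition state? In rising order of the length of C6-C8 at the transition state: the fluoro member, 2.01 Å, and the ethyl member, 2.03 Å, about the same; the methylsulfonyl member, 2.09 Å, and the formyl member, 2.10 Å, about the same. And does that distance go along with the barrier? Among the four members, in every pair that differs in both, the lower barrier in electronic energy above the separated molecules at ωB97M-V/def2-TZVP//B3LYP-D3(BJ)/def2-SVP in the gas phase goes with the longer C6-C8 distance at the transition state; in one further pair the barrier differs though that distance does not.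

Charge is a further test, and it needs a definition. Bond orders are Wiberg bond orders in the IAO basis and charges are IAO charges, at B3LYP-D3(BJ)/def2-SVP. Which atom should be asked? C3 is the diene end bonded to the carbon that bears the varied group. The saddle points carry C3 with a charge of -0.13 e at the transition state of the ethyl member and C3 with a charge of -0.11 e at the transition state of the methylsulfonyl member. Alongside these stand C3 with a charge of -0.10 e at the transition state of the formyl member and C3 with a charge of -0.17 e at the transition state of the fluoro member. Does the charge on C3 go along with the barrier? Among the four members, in every pair that differs in both, the lower barrier in electronic energy above the separated molecules at ωB97M-V/def2-TZVP//B3LYP-D3(BJ)/def2-SVP in the gas phase goes with the less negative charge on C3 at the transition state; in one further pair the barrier differs though that charge does not.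

One question remains: how evenly do the two forming bonds move? In rising order of the synchronicity at the transition state: the ethyl member, 0.85, and the fluoro member, 0.85, about the same; the methylsulfonyl member, 0.93, and the formyl member, 0.96, about the same. One member allows a plain statement on the pair. C6-C8 and C3-O5 are about equally far along at the transition state of the formyl member. And where on the path do the saddle points lie? The transition state is central in all four members.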